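The question is which bonds change in the step `C/[N:8]=[CH:5]/[CH:7]=[C:9](/c1ccc([N+](=O)[O-])cc1)[CH3:2]>>C[NH:8]/[CH:5]=[CH:7]\[C:9](c1ccc([N+](=O)[O-])cc1)=[CH2:2]` and how high its barrier stands. C2 is the carbon of a methyl group on C9, and H2 is one of its three hydrogens. C9 also bears a para-nitrophenyl ring and is double-bonded to C7. C7 and C5 each bear one hydrogen and are joined by a single bond. C5 is double-bonded to N8, and N8 bears a methyl group and a lone pair, with that methyl group trans to C7 across the double bond as drawn. The reactant thus holds a chain of five heavy atoms, C2, C9, C7, C5 and N8, with H2 on the carbon end and the lone pair on the nitrogen end. As drawn, from left to right, this step is a [1,5] sigmatropic shift of hydrogen from a methyl group, cis to the imine carbon and facing the lone pair of nitrogen, to the nitrogen of a 1-azadiene, giving a dienamine. H2-C2 breaks and H2-N8 forms. Along the chain, C5-N8 drops to a single bond, C7-C5 rises to a double bond, C9-C7 drops to a single bond and C2-C9 rises to a double bond. In the product `[CH2:2]=[C:9](/[CH:7]=[CH:5]\[NH:8]C)c1ccc([N+](=O)[O-])cc1`, N8 bears the former H2, C5 and its methyl group. C2 is a methylene end with two hydrogens, and the new double bond between C7 and C5 has N8 and C9 cis as drawn. Gas phase, electronic energies, barriers from the reactant at its lowest located minimum; the geometries come from B3LYP-D3(BJ)/def2-SVP. From B3LYP/def2-SVP to B3LYP-D3(BJ)/def2-SVP this step's barrier goes from 25.0 kcal/mol to 24.5 kcal/mol: by -0.5 kcal/mol. The 193 steps of its class computed alike show -0.7 kcal/mol in the median for that change, eight of ten between -1.4 kcal/mol and -0.4 kcal/mol: this step lies inside that span. On a next step computed alike the B3LYP/def2-SVP barrier and the class's median together estimate the barrier that B3LYP-D3(BJ)/def2-SVP would give, allowance 0.7 kcal/mol: eight of ten or more of the steps counted came within the allowance. This step's own barriers, 25.0 kcal/mol at B3LYP/def2-SVP and 24.5 kcal/mol at B3LYP-D3(BJ)/def2-SVP, differ by 0.5 kcal/mol; adding the median gives 24.3 kcal/mol and leaves 0.2 kcal/mol: within the allowance. This step is itself among the 193 steps counted.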